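Groups on the reacting atoms can be read off the reaction as drawn: `C/[N+:3]([CH2-:7])=[CH:9]/C#N.C[C:5](C=O)=[CH2:8]>>C[N:3]1[CH2:7][C@:5](C)(C=O)[CH2:8][C@H:9]1C#N`. The step drawn here, read from left to right, is a 1,3-dipolar cycloaddition of an azomethine ylide to an alkene. In the ylide `C/[N+:3]([CH2-:7])=[CH:9]/C#N`, N3 carries a formal positive charge and a methyl group. C7 is a methylene end with the formal negative charge, bonded to N3. C9 is double-bonded to N3 and holds one hydrogen and the cyano group. The alkene `C[C:5](C=O)=[CH2:8]` has a methylene end, C8, double-bonded to C5, and C5 holds a methyl group and the formyl group. The product `C[N:3]1[CH2:7][C@:5](C)(C=O)[CH2:8][C@H:9]1C#N` is a neutral molecule built on a five-membered ring of one nitrogen and four carbons. Two new bonds stand on the product side: C9-C8 forms between the cyano-bearing carbon of the ylide and the methylene end of the alkene, and C7-C5 forms between the methylene end of the ylide and the alkene carbon with the methyl and formyl groups. C8-C5 drops to a single bond. The double bond at N3 is gone, and the formal charges of the ylide with it. In the product, C5 has four carbon neighbours, and both C5 and C9 are drawn as stereocentres with a specified configuration. Reaction energies are differences between the separate, relaxed molecules of the two sides; the energies are electronic, in the gas phase; only the level of the energy changes: the geometries are those of B3LYP-D3(BJ)/def2-SVP. The reaction energy of this step is -52.0 kcal/mol at B3LYP-D3(BJ)/def2-SVP, -45.4 kcal/mol at B3LYP-D3(BJ)/def2-TZVP; the shift is +6.6 kcal/mol. In this class, with 449 steps counted, shifts run from +5.9 kcal/mol to +8.0 kcal/mol in eight cases of ten, with a median of +6.7 kcal/mol; this step, one of those counted, lies inside that span. On a further step of the class, its reaction energy at B3LYP-D3(BJ)/def2-SVP plus 6.7 kcal/mol stands for the one at B3LYP-D3(BJ)/def2-TZVP, with a margin of 1.3 kcal/mol (how far the span above reaches from its median); that margin is on the change of level alone. This step by the rule: -52.0 kcal/mol plus 6.7 kcal/mol comes to -45.3 kcal/mol; the calculation at B3LYP-D3(BJ)/def2-TZVP has -45.4 kcal/mol, 0.1 kcal/mol away, inside the margin. For steps of this kind the more reliable ωB97M-V/def2-TZVP puts the reaction energy about 14 kcal/mol lower than B3LYP-D3(BJ)/def2-TZVP does, which would make it about -59 kcal/mol for this step.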